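How high is the barrier of the step `O=c1[nH]c(C(F)(F)F)nc2c1c([S@:3]([CH2:4][CH:2]=[CH2:8])=[O:9])nn2-c1c(Cl)cc(Cl)cc1Cl>>FC(F)(c1[nH]c(c2c(n1)n(-c1c(Cl)cc(Cl)cc1Cl)nc2[S:3][O:9][CH2:8][CH:2]=[CH2:4])=O)F`, and how long are C8-O9 and C4-S3 at its transition state?

The forecaster pictured one concerted step in which O9 would attack C8 while C4-S3 would break. It reasoned that a strong sulfur-oxygen bond would be traded for weaker single bonds, and that the new carbon-oxygen bond would repay part of the cost. The forecaster judged that simple aryl allyl cases should rearrange reversibly at moderate temperature, and it reasoned that their barrier should be the reference here. The forecaster argued that the heteroaryl group on S3 should be strongly withdrawing and should stabilise S3 while that atom gained electron density. That should lower the barrier slightly. A contact between the ring carbonyl and sulfur might offset some of this gain. The step should be uphill, so the transition state should be somewhat late. C4-S3 should be clearly stretched from its normal length, while C8-O9 should be long compared with a normal single bond. The forecaster assumed that the two bonds would change fairly synchronously.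

In kind, the step is a [2,3]-sigmatropic shift of an allyl sulfoxide. In the reactant S3 is doubly bonded to O9 and singly bonded to C4, and C2 is doubly bonded to C8. In the product O9 is singly bonded to S3 and C8, and C2 is doubly bonded to C4.

Now the energies. Values are gas-phase electronic energy, counted from the starting minimum. Behind both geometries and energies stands OrbMol v2, a neural network potential. For the step as a whole, the computation returns a reaction energy of -2.5 kcal/mol from one end of the path to the other. The guess that the step would be uphill did not hold at this level. The climb comes out as a 22.9 kcal/mol barrier, and the blind guess of 19.0 kcal/mol for the barrier was 3.9 kcal/mol too low. The path was followed from one initial conformer.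

Next comes the saddle point itself. The Wiberg bond orders were computed with GFN2-xTB. The two bonds drawn as forming and breaking carry a bond order of 0.35 for C8-O9 at the transition state and a bond order of 0.35 for C4-S3. Elsewhere among the reacting atoms, the saddle point has a bond order of 1.62 for S3-O9, a bond order of 1.50 for C2-C4 and a bond order of 1.44 for C8-C2.

How long are the two drawn bonds? The reactant has a C4-S3 separation of 1.84 Å in the path's first minimum. The computed saddle point has a C4-S3 separation of 2.40 Å at the saddle, and the guess of 2.35 Å for C4-S3 came out 0.05 Å too short. On the oxygen side, the product has C8-O9 measuring 1.45 Å at the product end of the path. The saddle point has C8-O9 at 2.01 Å at the saddle, and the forecast of 2.10 Å for C8-O9 lay 0.09 Å too long. The potential approximates ωB97M-V/def2-TZVPD. One shift fitted to DFT on steps of this kind lowered the energy of the saddle point by three tenths of a kcal/mol. The gas-phase reaction energy does not settle the direction: in solution an allylic sulfoxide is usually more stable than its sulfenate, though less so with an electron-poor ring on sulfur.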